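Start with what sits on the reacting atoms. The reactant `C[c:7]1[c:2](O)o[c:3](O)[cH:8]1` is a five-membered ring made of one oxygen and four carbons. C2 and C3 are the two carbons next to the ring oxygen, and each carries a hydroxyl group. C7 bears the methyl group and is joined to C2. C8 bears a hydrogen and is joined to C3. In the product `C[C:7]1=[CH:8][C@@:3]2(O)O[C@:2]21O` there is a new bond, C2-C3, across the ring. With it the ring oxygen, C2 and C3 make a three-membered ring, while C2, C3, C8 and C7 make a four-membered ring, and the two rings share the new bond. As drawn, C2-C7 drops to a single bond, C3-C8 drops to a single bond, and C7-C8 rises to a double bond. The reacting atoms C2 and C3 at the transition state form a ring of three atoms with the bridging oxygen.

What would one say from the drawings alone? The forecaster reasoned that the product should lie high above the reactant, since the stabilised five-membered ring would be given up for two small fused rings. The forecaster thought that the hydroxyl groups and the methyl group could give some relief, but it reasoned that this would not make up for the cost. It also argued that the five-membered ring would force a poor orbital overlap at the new bond, so the barrier was expected to be high. The forecaster inferred that such a climb with one new bond should have a transition state close to the product, with C2 and C3 already near each other. The forecaster pictured the two small rings closing as that one bond closes, so the path should run smoothly over its one saddle point.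

Now to the path itself, with two conventions ahead of it. On the energies, the level is B3LYP-D3(BJ)/def2-SVP in the gas phase and the energies are given in electronic energy, unless something else is named; a barrier is counted from the minimum at the reactant end of the path. On the bonds, the bond orders are of Wiberg's kind, in the IAO basis.

The thing to watch is the distance across the ring between the two hydroxyl-bearing carbons. The calculation finds that at 23% of the stretch of the path in which the bonds change the electronic energy at B3LYP-D3(BJ)/def2-SVP in the gas phase is 85.7 kcal/mol above the minimum at the reactant end of the path, with C2-C3 at 2.06 Å (bond order 0.27).

Next, look at the same pair of carbons at the top of the profile. There, at 52% of that stretch the energy is 89.5 kcal/mol, with C2-C3 at 1.82 Å (bond order 0.53). The place of the saddle point is settled too: the transition state lies at 52% of the stretch of the path in which the bonds change. On the position: the blind forecast that the transition state would be late does not hold: judged by how far the bond changes have come, the transition state is central.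

How do the bond changes spread along the way? On the shape of the path: the forecast that the path would run in one stage holds: along the path the bonds change in one stage.

That leaves the height of the climb. The calculation gives a barrier in electronic energy above the minimum at the reactant end of the path at B3LYP-D3(BJ)/def2-SVP in the gas phase that comes to 89.5 kcal/mol. A single-point energy on the same geometries gives a barrier in electronic energy above the minimum at the reactant end of the path at ωB97M-V/def2-TZVP//B3LYP-D3(BJ)/def2-SVP in the gas phase that comes to 87.1 kcal/mol. On the barrier: the blind forecast of 58.0 kcal/mol for the barrier in electronic energy above the minimum at the reactant end of the path at B3LYP-D3(BJ)/def2-SVP in the gas phase came out 31.5 kcal/mol too low.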